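In `C[CH3:4].C=[C:7](C)[N@@H+:6](C)[O-:1]>>C=[C:7](C)[CH2:4]C.C[NH:6][OH:1]`, C7 carries a methyl group and a methylene end joined to it by a double bond, and its third neighbour is N6. N6 in turn bears a methyl group, a hydrogen and O1, with the formal positive charge on N6 and the formal negative charge on O1. The other partner is ethane, `C[CH3:4]`: C4 is one of its two methyl carbons, and H4 is one of the hydrogens on C4. Comparing the two sides, two bonds break, C4-H4 and N6-C7, and two bonds form, O1-H4 and C4-C7. H4 thus passes from carbon to oxygen, and an ethyl group takes the place of the nitrogen on C7, which leaves `C=C(C)CC` and `CNO`.

The saddle point of this step and the minima on both sides were optimised at B3LYP-D3(BJ)/def2-SVP in the gas phase, and every other level named here is a single point on those geometries. Three questions stand open. How high is the barrier at the level of the geometries? What do two other levels give as single points? And how far does each of those values lie from the barrier at the geometries' own level?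

The level is B3LYP-D3(BJ)/def2-SVP in the gas phase and the energies are given in electronic energy, unless something else is named; a barrier is counted from the separated molecules. For this step the calculation finds a barrier in electronic energy above the separated molecules at B3LYP-D3(BJ)/def2-SVP in the gas phase that comes to 46.6 kcal/mol. Next in line, with the same basis set in its name, comes a barrier in electronic energy above the separated molecules at B3LYP/def2-SVP//B3LYP-D3(BJ)/def2-SVP in the gas phase that comes to 54.1 kcal/mol. The third level, different in both parts of its name, gives a barrier in electronic energy above the separated molecules at ωB97M-V/def2-TZVP//B3LYP-D3(BJ)/def2-SVP in the gas phase that comes to 53.5 kcal/mol.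

What energy separates the two sides of the reaction at each of these levels? The series opens with a reaction energy in electronic energy between the separate, relaxed molecules of the two sides at B3LYP-D3(BJ)/def2-SVP in the gas phase that comes to -21.1 kcal/mol. Next comes a reaction energy in electronic energy between the separate, relaxed molecules of the two sides at B3LYP/def2-SVP//B3LYP-D3(BJ)/def2-SVP in the gas phase that comes to -22.0 kcal/mol. The series closes with a reaction energy in electronic energy between the separate, relaxed molecules of the two sides at ωB97M-V/def2-TZVP//B3LYP-D3(BJ)/def2-SVP in the gas phase that comes to -20.9 kcal/mol.

The barriers can now be set against the level of the geometries, in the same order of levels. Going from B3LYP-D3(BJ)/def2-SVP to B3LYP/def2-SVP//B3LYP-D3(BJ)/def2-SVP, in electronic energy in the gas phase, raises the barrier, counted from the separated molecules, by 7.5 kcal/mol. For the third level, going from B3LYP-D3(BJ)/def2-SVP to ωB97M-V/def2-TZVP//B3LYP-D3(BJ)/def2-SVP, in electronic energy in the gas phase, raises the barrier, counted from the separated molecules, by 6.9 kcal/mol.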